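Student: When this open chain closes to a four-membered ring, where along the way does the energy peak, and how high?

Tutor: Begin with what is drawn. The reactant is `C/[CH:5]=[C:3](/O)[CH:1]=[C:8](N)N`. It is a chain of four reacting carbons, C5, C3, C1 and C8. C5 carries a methyl group and one hydrogen. C3 carries a hydroxyl group. C1 carries only a hydrogen. C8, at the other end of the chain, carries two amino groups. The product is `C[CH:5]1[C:8](N)(N)[CH:1]=[C:3]1O`, a ring of four carbons.

Compare the two drawings bond by bond. C8-C5 forms, and that closes the ring. C3-C5 drops to a single bond. C3-C1 rises to a double bond. C8-C1 drops to a single bond. Nothing breaks. The reacting atoms at the transition state make up a ring of four atoms.

What would one expect from the drawings alone? The forecaster reasoned that the ring product should lie above the open chain in energy. It reasoned that the nitrogen lone pairs on C8 would conjugate with nothing once that carbon is saturated. The forecaster thought that the reactant would enjoy a stabilization that the product gives up, so the barrier should be large. It thought that some charge separation between the two ends might soften the climb a little. The forecaster assumed that the methyl group would be a spectator. From the expected rise in energy the forecaster concluded that the transition state would look like the product, that is, late. With one new bond and one rearranging set of double bonds, the path should run in one continuous stage.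

Now walk the path, keeping your eye on the gap between the two chain ends. Two conventions come in here. On energies, unless something else is named, an energy here is an electronic energy at B3LYP-D3(BJ)/def2-SVP in the gas phase, and a barrier is counted from the minimum at the reactant end of the path. On bonding, bond orders are Wiberg bond orders in the IAO basis.

Look at the chain ends near the start of the stretch: 5% into the stretch of the path in which the bonds change, the electronic energy at B3LYP-D3(BJ)/def2-SVP in the gas phase stands at 32.8 kcal/mol above the minimum at the reactant end of the path; C8-C5 is 2.64 Å long (bond order 0.10).

Where is the top? The calculation finds that the transition state comes at 47% of the stretch of the path in which the bonds change. On the position: the blind forecast that the transition state would be late does not hold: judged by how far the bond changes have come, the transition state is central.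

How high is it? The calculation gives a barrier of 45.0 kcal/mol in electronic energy above the minimum at the reactant end of the path at B3LYP-D3(BJ)/def2-SVP in the gas phase. A second functional on the same geometries gives a barrier of 46.4 kcal/mol in electronic energy above the minimum at the reactant end of the path at ωB97M-V/def2-TZVP//B3LYP-D3(BJ)/def2-SVP in the gas phase. On the height: the blind forecast of 36.0 kcal/mol for the barrier in electronic energy above the minimum at the reactant end of the path at B3LYP-D3(BJ)/def2-SVP in the gas phase came out 9.0 kcal/mol too low.

Next, look at the same pair of atoms close to the product end: 95% into the stretch of the path in which the bonds change, the electronic energy at B3LYP-D3(BJ)/def2-SVP in the gas phase stands at 27.2 kcal/mol above the minimum at the reactant end of the path; C8-C5 is 1.73 Å long (bond order 0.83).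

That leaves the question of how the changes are spread along the path: the blind forecast that the path would run in one stage holds: along the path the bonds change in one stage.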